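Question: when the ring `O=[C:5]1[CH2:4][CH:3]=[CH:1][C@@H:7](Cc2ccccc2)[O:6]1` loses carbon dioxide, what separates the path to the E-alkene from the path to the Z-alkene?

Both paths begin from the same six-membered ring, built from O6, C5, C4, C3, C1 and C7, with a carbonyl group at C5, a double bond between C3 and C1, and the benzyl group on C7. The E-alkene path is written `O=[C:5]1[CH2:4][CH:3]=[CH:1][C@@H:7](Cc2ccccc2)[O:6]1>>O=[C:5]=[O:6].c1ccc(C/[CH:7]=[CH:1]/[CH:3]=[CH2:4])cc1`, and the Z-alkene path is written `O=[C:5]1[CH2:4][CH:3]=[CH:1][C@H:7](Cc2ccccc2)[O:6]1>>O=[C:5]=[O:6].c1ccc(C/[CH:7]=[CH:1]\[CH:3]=[CH2:4])cc1`. At the start the two drawings differ only in the handedness at C7, the ring `O=[C:5]1[CH2:4][CH:3]=[CH:1][C@H:7](Cc2ccccc2)[O:6]1` being the mirror image of the ring `O=[C:5]1[CH2:4][CH:3]=[CH:1][C@@H:7](Cc2ccccc2)[O:6]1`. The handedness drawn is arbitrary, since either enantiomer can take either path.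

The bond changes are the same on both paths. C4-C5 breaks and C7-O6 breaks in the same step. O6-C5 rises to a double bond, and C5 leaves with both its oxygens as carbon dioxide. In the remaining chain, C4-C3 rises to a double bond, C1-C7 rises to a double bond, and C3-C1 drops to a single bond. The fork lies in the arrangement about C1-C7. On the E-alkene path the benzyl group on C7 and the vinyl group on C1 lie on opposite sides of that double bond, and on the Z-alkene path they lie on the same side.

By bond order is meant the Wiberg bond order in the IAO basis, by charge the IAO charge, at B3LYP-D3(BJ)/def2-SVP.

What is open can be put as a series of questions. How high is each barrier, and which path has the smaller one? Of the two breaking bonds, which has come further at each transition state? Where along each path does the transition state stand? How do the two product sides compare in energy?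

Start with the height of the two transition states. Energies are given in electronic energy at ωB97M-V/def2-TZVP//B3LYP-D3(BJ)/def2-SVP in the gas phase, unless something else is named, and a barrier is counted from the reactant at its lowest located minimum. Setting the two paths side by side, from the E-alkene path to the Z-alkene path the barrier in electronic energy above the reactant at its lowest located minimum at ωB97M-V/def2-TZVP//B3LYP-D3(BJ)/def2-SVP in the gas phase goes up by 7.6 kcal/mol, from 45.0 kcal/mol to 52.6 kcal/mol. With both barriers in hand, the E-alkene path is favoured over the Z-alkene path, of the paths computed.

Now the two breaking bonds at each saddle point, taking the E-alkene path and then the Z-alkene path. At the E-alkene transition state, C7-O6 is further along than C4-C5, and C7-O6 is further along than C4-C5 at the Z-alkene transition state. As for the position on the reaction path, the transition state is central in both paths. Compared directly, the two paths are about the same in the mean share of their change in bond order that the two breaking bonds have made, the charge on C4, the charge on C7, the charge on O6, the charge on C5 and the synchronicity, all at the transition state.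

Beyond each saddle point lie carbon dioxide and the diene, which differ between the paths in the diene alone. For these two product sides, the reaction energy in electronic energy between the separate, relaxed molecules of the two sides at ωB97M-V/def2-TZVP//B3LYP-D3(BJ)/def2-SVP in the gas phase on the E-alkene path, 5.7 kcal/mol, is lower than that on the Z-alkene path, 7.2 kcal/mol.

The final comparison concerns a second pair of barriers: the barrier in electronic energy above the reactant at its lowest located minimum at B3LYP-D3(BJ)/def2-SVP in the gas phase on the Z-alkene path, 46.2 kcal/mol, is higher than that on the E-alkene path, 39.7 kcal/mol.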